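Begin at the reactant end of the path, before any bond has started to change: two separate molecules stand apart, and the whole change as drawn is `C[Si](C)(C)[C:7](C)=[N+:3]=[N-:2].Br[C:6]#[CH:8]>>C[Si](C)(C)[C@:7]1(C)[N:3]=[N:2][C:6](Br)=[CH:8]1`. The step drawn here, read from left to right, is a 1,3-dipolar cycloaddition of a diazo compound to an alkyne.

I read a scheme like this the way I read any scheme, atom by atom and from left to right. The diazo compound is `C[Si](C)(C)[C:7](C)=[N+:3]=[N-:2]`. Its carbon, C7, carries a methyl group and a trimethylsilyl group, with the silicon bonded straight to C7, and it is double-bonded to N3. N3 bears the formal positive charge, and the terminal nitrogen, N2, bears the formal negative charge. The other molecule is bromoacetylene, `Br[C:6]#[CH:8]`, two carbons joined by a triple bond. C6 carries the bromine and C8 carries the hydrogen.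

Now match the ends. The product is `C[Si](C)(C)[C@:7]1(C)[N:3]=[N:2][C:6](Br)=[CH:8]1`, and its labels say which atom has found which. C7 is bonded to C8, so the carbon with the methyl and trimethylsilyl groups meets the alkyne carbon with the hydrogen. N2 is bonded to C6, so the terminal nitrogen meets the alkyne carbon with the bromine. Those are the two new bonds: C7-C8 forms and N2-C6 forms. No bond is marked as broken outright. The old multiple bonds pay for the new ones instead: C7-N3 drops to a single bond, and C8-C6 drops to a double bond.

The product is a ring of five atoms, running C7, N3, N2, C6, C8 and back to C7. The formal charges of the diazo group are gone from the drawing. No substituent moves anywhere in this change. C7 keeps its methyl and trimethylsilyl groups and now also holds N3 and C8, which gives four different groups on one carbon and a stereocentre, drawn here with one configuration. C6 keeps its bromine and stands next to N2 in the ring. C8 keeps its hydrogen and stands next to C7.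

At the saddle point the reacting atoms form a ring of five atoms. A bond's progress is the share made of its change in Wiberg bond order from end to end of the path; the energies, electronic, in the gas phase, at B3LYP-D3(BJ)/def2-SVP, count from the complex of the two partners. 14.7 kcal/mol up to the saddle point, -57.2 kcal/mol from end to end of the path. The saddle point has C7-C8 at 2.28 Å (bond order 0.28) and N2-C6 at 2.34 Å (bond order 0.23). The 233 steps of its class, computed alike, have a median of 27% for how far the two forming bonds have come at the saddle point, and eight of ten lie between 23% and 30%; here it is 23% on the mean: this step lies at the lower edge of that span, within a point of its end. Halved at the median of their reaction energies, -44.0 kcal/mol, these steps show a median of 25% at the saddle points of the more downhill half and of 28% in the other half: in this class the bonds have come less far at the saddle points of the more downhill steps; this step is of the more downhill half. Three classes computed alike, in the order of their median reaction energies, each with that median and with the median of how far the bonds have come at its saddle points: this step's class, 233 steps: -44.0 kcal/mol, 27%; a ring closure of an alpha-diazoimine to a 1,2,3-triazole, 54 steps: -22.4 kcal/mol, 20%; an azide-tetrazole ring closure, 382 steps: +0.9 kcal/mol, 36%. In this step's class the bonds have come within 4 points of the class's median in eight of ten or more of the steps: so much to allow for on a next step of the class; less far the more downhill that next step is. At the more reliable ωB97M-V/def2-TZVP the median reaction energy for the azide-tetrazole ring closure would be about -5 kcal/mol in place of +0.9 kcal/mol, so over half of the steps counted for it are downhill, not uphill.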